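Look at the reaction as drawn, `[CH2:9]=[CH:5][O-:4].CO[C:8](=O)[C:1](CO)=[CH2:2]>>CO/[C:8]([O-])=[C:1](\CO)[CH2:2][CH2:9][CH:5]=[O:4]`, and start with the bonds that have to be made and broken. One new bond has to form, C9-C2, and no bond breaks. Now read the two partners with me. In the small anion, C9 is the methylene end of a double bond to C5, and C5 carries O4, which holds the negative charge. In the other partner, C2 is the methylene end of a double bond to C1, and C1 carries a hydroxymethyl group and the ester carbon C8.

You can see what else the drawing demands of you. C9-C5 drops to a single bond. C5-O4 rises to a double bond. C2-C1 drops to a single bond. C1-C8 rises to a double bond, and the bond from C8 to its carbonyl oxygen drops to a single bond. On the right side, C5 and O4 form an aldehyde group at the end of the new chain, and C8 carries the methoxy group and an oxygen with the negative charge.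

As drawn, from left to right, this step is a Michael addition of an enolate or phenolate through carbon.

What the drawing cannot tell you is how the energy runs along the path, and we walk it now, from the reactant end toward the product end. For everything that comes now, energies are given in electronic energy at B3LYP-D3(BJ)/ma-def2-SVP (with p functions on hydrogen) in a conductor-like polarizable continuum model of dimethyl sulfoxide, unless something else is named, and a barrier is counted from the complex of the two partners; the geometries were optimised in that medium too. Also, by bond order is meant the Wiberg bond order in the IAO basis.

Look at C9 and C2. 2% into the stretch of the path in which the bonds change, the electronic energy at B3LYP-D3(BJ)/ma-def2-SVP (with p functions on hydrogen) in a conductor-like polarizable continuum model of dimethyl sulfoxide stands at 0.9 kcal/mol above the complex of the two partners; C9-C2 is 2.83 Å long (bond order 0.07). Along the path the bonds change in one stage.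

Where does the transition state lie? The transition state lies at 59% of the stretch of the path in which the bonds change. Judged by how far the bond changes have come, the transition state is central.

And how high is the climb to it? The calculation gives a barrier in electronic energy above the complex of the two partners at B3LYP-D3(BJ)/ma-def2-SVP (with p functions on hydrogen) in a conductor-like polarizable continuum model of dimethyl sulfoxide that comes to 5.3 kcal/mol. Beside that figure stands a barrier in electronic energy above the complex of the two partners at ωB97M-V/def2-TZVP//B3LYP-D3(BJ)/ma-def2-SVP (with p functions on hydrogen) in a conductor-like polarizable continuum model of dimethyl sulfoxide that comes to 9.3 kcal/mol.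

At what point of the stretch has C9-C2 made half of its change? C9-C2 reaches half of its change at 65% of the stretch of the path in which the bonds change.

Now look again at C9-C2, on the other side of the transition state. 99% into the stretch of the path in which the bonds change, the electronic energy at B3LYP-D3(BJ)/ma-def2-SVP (with p functions on hydrogen) in a conductor-like polarizable continuum model of dimethyl sulfoxide stands at 3.6 kcal/mol below the complex of the two partners; C9-C2 is 1.66 Å long (bond order 0.87). For the step as drawn, you get a reaction energy of -5.5 kcal/mol in electronic energy between the minima at the two ends of the path at B3LYP-D3(BJ)/ma-def2-SVP (with p functions on hydrogen) in a conductor-like polarizable continuum model of dimethyl sulfoxide.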